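The reactant `Cl[C:10]1=[CH:7][C@@H:6]2[CH:4]=[CH:1][C@H:11]1[CH2:2][CH2:8]2` carries a chlorine atom on C10, a ring carbon bonded to the reacting carbon C11; C11 and its counterpart C6 each bear one hydrogen, and the reacting carbons C2 and C8 are methylene groups. The products are `Cl[c:10]1[cH:7][cH:6][cH:4][cH:1][cH:11]1` and `[CH2:2]=[CH2:8]`.

The step drawn here, read from left to right, is a retro-Diels-Alder loss of an alkene from a bicyclooctadiene to an arene.

In the reactant, C6 and C11 are the bridgeheads, joined by three two-carbon bridges: the double-bonded pair C7 and C10, the double-bonded pair C4 and C1, and the saturated pair C8 and C2. On the product side stand chlorobenzene, whose six-membered ring holds C10, C7, C6, C4, C1 and C11, and ethene, built from C2 and C8. C6-C8 and C11-C2 break. C2-C8 rises to a double bond. C6-C7, C6-C4, C10-C11 and C11-C1 gain double-bond character, and C7-C10 and C1-C4, drawn double in the reactant, become bonds of the arene ring.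

One set of geometries, optimised at B3LYP-D3(BJ)/def2-SVP, serves both levels; each reaction energy is taken between the separate, relaxed molecules of the two sides; all energies are electronic energies in the gas phase. This step's reaction energy is -9.6 kcal/mol at B3LYP/def2-SVP and -2.6 kcal/mol at B3LYP-D3(BJ)/def2-SVP: a shift of +7.0 kcal/mol. Among the 149 steps counted for this class, the shift has a median of +8.0 kcal/mol, eight of ten from +7.2 kcal/mol to +9.4 kcal/mol; this step is among those counted and lies under that span. As to a further step of the class, the reaction energy at B3LYP-D3(BJ)/def2-SVP is estimated as the one at B3LYP/def2-SVP plus 8.0 kcal/mol, usually to within 1.4 kcal/mol, as far as that span reaches from the median; the margin tells how well the one level can stand in for the other in this class, not how accurate either is. This step by the rule: -9.6 kcal/mol plus 8.0 kcal/mol comes to -1.6 kcal/mol, where B3LYP-D3(BJ)/def2-SVP gives -2.6 kcal/mol; 1.0 kcal/mol apart, inside the margin; a step beyond the span's end nearer the median can still lie inside the margin, which is the span's longer side.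

How often such an estimate holds was counted on some computed cases of the class; for further cases it may hold less often.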